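The question is which bonds change in `C/[N:5]=[CH:6]/[CH-:1][N+:2]#[C:8]c1cccc([N+](=O)[O-])c1>>C[n:5]1[cH:6][cH:1][n:2][c:8]1-c1cccc([N+](=O)[O-])c1`, what stands at the reacting atoms, and how large the barrier of the step is.

The step drawn here, read from left to right, is a ring closure of a C-imidoyl nitrile ylide to an imidazole.

The one bond to be made is C8-N5, and no bond has to be broken outright. C6-N5 drops to a single bond. C1-C6 rises to a double bond. C8-N2 is a triple bond in the reactant and a double bond in a localised drawing of the product.

The reactant is an open chain that runs through the reacting atoms N5, C6, C1, N2 and C8, in that order. N5 carries a methyl group, and C6 carries one hydrogen. C1 carries one hydrogen and the formal negative charge. N2 carries the formal positive charge and has C1 and C8 as its two neighbours. C8 is bonded to a phenyl ring that bears a nitro group in the meta position. The new bond joins the two ends of the chain, N5 and C8, so a five-membered ring closes that contains all five atoms. In the product N5 has three neighbours, the methyl carbon, C6 and C8, and C8 stands between the two ring nitrogens with the aryl group as its substituent. The product carries no formal charge on C1 or N2.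

The structures are the gas-phase ones throughout, and a solvent model is laid on them in single-point calculations; each barrier stands above the reactant at its lowest located minimum; all barriers rest on electronic energies from B3LYP-D3(BJ)/def2-SVP. This step has a barrier of 1.9 kcal/mol in the gas phase and one of 2.5 kcal/mol in a conductor-like polarizable continuum model of acetonitrile: a change of +0.6 kcal/mol. Looking at all 64 counted steps of this class, this change of medium moves the barrier by +0.9 kcal/mol in the median; +0.4 kcal/mol to +1.3 kcal/mol covers eight of ten steps; this step is one of the counted; it lies within that span. If a further step of this class is in question, add 0.9 kcal/mol to the value in the gas phase, and the result estimates that step's barrier in the conductor-like model of acetonitrile, the margin being 0.5 kcal/mol, the farthest that the span runs from its median; no error of a continuum model is in that margin, only the spread of the shift; the margin of this class is larger than half of its median shift (0.5 kcal/mol against 0.9 kcal/mol): in eight of ten counted steps the barrier shifts the same way, by +0.4 kcal/mol at one end and +1.3 kcal/mol at the other. Worked through for this step, 1.9 kcal/mol plus 0.9 kcal/mol equals 2.8 kcal/mol; the barrier computed in the conductor-like model of acetonitrile is 2.5 kcal/mol, and that leaves 0.3 kcal/mol, inside the margin; without the 0.9 kcal/mol of the rule the gap is 0.6 kcal/mol.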